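Start with what sits on the reacting atoms. In `[CH:9]#[N+:4][CH2-:2]`, C2 is a methylene end with a formal negative charge, N4 carries the formal positive charge, and C9 is a terminal carbon with one hydrogen. In `c1cc(C[C:1]#[CH:6])co1`, C6 is the alkyne end with its hydrogen, and C1 carries a methylene group that leads to a furan ring. The whole step reads `[CH:9]#[N+:4][CH2-:2].c1cc(C[C:1]#[CH:6])co1>>c1cc(C[C:1]2=[CH:6][CH2:2][N:4]=[CH:9]2)co1`. As drawn, from left to right, this step is a 1,3-dipolar cycloaddition of a nitrile ylide to an alkyne. C9-C1 and C2-C6 are the new bonds. The product holds a new ring of five atoms.

From these structures the forecaster reasoned that the ylide was highly reactive. The forecaster thought the gap between its occupied frontier orbital and the empty orbital of the alkyne was small. The forecaster judged that the methylene tether kept the furan out of conjugation with the triple bond. The transition state should then be early and little distorted, and the barrier should be low. The forecaster reasoned that two pi bonds would give way to two new sigma bonds. The loss of the alkyne pi bond and of the ylide's charge separation should release a great deal of energy.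

Now for the calculation. The level is ωB97M-V/def2-TZVP//B3LYP-D3(BJ)/def2-SVP in the gas phase, the energies are given in electronic energy and a barrier is counted from the separated molecules, unless something else is named. On that footing the saddle point stands at a barrier of 8.6 kcal/mol above the separated molecules, in electronic energy at ωB97M-V/def2-TZVP//B3LYP-D3(BJ)/def2-SVP in the gas phase. For this climb, the blind forecast of 6.0 kcal/mol for the barrier in electronic energy above the separated molecules at ωB97M-V/def2-TZVP//B3LYP-D3(BJ)/def2-SVP in the gas phase was 2.6 kcal/mol too low.

One saddle point can carry several numbers. Next in line comes a barrier of 9.7 kcal/mol above the separated molecules, in electronic energy with zero-point energy at ωB97M-V/def2-TZVP//B3LYP-D3(BJ)/def2-SVP in the gas phase. Enthalpy stands at a barrier of 9.2 kcal/mol above the separated molecules, in enthalpy at ωB97M-V/def2-TZVP//B3LYP-D3(BJ)/def2-SVP in the gas phase. The free-energy account starts at a barrier of 21.2 kcal/mol above the separated molecules, in free energy (harmonic, 1 atm) at ωB97M-V/def2-TZVP//B3LYP-D3(BJ)/def2-SVP in the gas phase. The low modes after Grimme give a barrier of 21.8 kcal/mol above the separated molecules, in free energy (low modes after Grimme, 1 atm) at ωB97M-V/def2-TZVP//B3LYP-D3(BJ)/def2-SVP in the gas phase.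

The standard state of a free energy for dissolved molecules is a fixed concentration, the molar scale, where the gas phase uses a fixed pressure. On that scale the calculation has a barrier of 19.3 kcal/mol above the separated molecules, in free energy (harmonic, 1 M) at ωB97M-V/def2-TZVP//B3LYP-D3(BJ)/def2-SVP in the gas phase. The low-mode treatment on the same scale comes to a barrier of 19.9 kcal/mol above the separated molecules, in free energy (low modes after Grimme, 1 M) at ωB97M-V/def2-TZVP//B3LYP-D3(BJ)/def2-SVP in the gas phase.

Where does the count begin? The two partners can also sit together in a complex at the reactant end of the path. From there the climb is a barrier of 13.2 kcal/mol above the complex of the two partners, in electronic energy at ωB97M-V/def2-TZVP//B3LYP-D3(BJ)/def2-SVP in the gas phase. The same complex gives a barrier of 16.7 kcal/mol above the complex of the two partners, in free energy (harmonic, 1 M) at ωB97M-V/def2-TZVP//B3LYP-D3(BJ)/def2-SVP in the gas phase. Counted from the complex of the two partners the barrier in electronic energy at B3LYP-D3(BJ)/def2-SVP in the gas phase is 5.8 kcal/mol higher than counted from the separated molecules. Keep basis-set superposition in mind: with a double-zeta basis, partners that sit close use each other's basis functions, so the complex and the saddle point both come out a few kcal/mol too low relative to the separated molecules.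

Now to the far end of the path, where the new ring stands closed. The path ends with a reaction energy that comes to -90.7 kcal/mol between the minima at the two ends of the path, in electronic energy at ωB97M-V/def2-TZVP//B3LYP-D3(BJ)/def2-SVP in the gas phase. The method used for the geometries has a reaction energy that comes to -86.8 kcal/mol between the minima at the two ends of the path, in electronic energy at B3LYP-D3(BJ)/def2-SVP in the gas phase. The separate molecules show a reaction energy that comes to -95.4 kcal/mol between the separate, relaxed molecules of the two sides, in electronic energy at ωB97M-V/def2-TZVP//B3LYP-D3(BJ)/def2-SVP in the gas phase. The blind forecast of -65.0 kcal/mol for the reaction energy in electronic energy between the separate, relaxed molecules of the two sides at ωB97M-V/def2-TZVP//B3LYP-D3(BJ)/def2-SVP in the gas phase was 30.4 kcal/mol too high.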